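`O=[N+]([O-])c1cccc(-[c:4]2[n:8][n:10][cH:6][n:1][n:7]2)c1.C[C:11]#[CH:5]`

What has to be made and broken at C4-C11 and C6-C5 in this reaction: `O=[N+]([O-])c1cccc(-[c:4]2[n:8][n:10][cH:6][n:1][n:7]2)c1.C[C:11]#[CH:5]>>C[C:11]1=[CH:5][C@@H:6]2[N:10]=[N:8][C@@:4]1(c1cccc([N+](=O)[O-])c1)[N:7]=[N:1]2`?

As drawn, from left to right, this step is a Diels-Alder reaction of an azine with an alkyne.

What are the two molecules on the left? The azine is a tetrazine, a six-membered ring of four nitrogens and two carbons. Its carbons are C4 and C6; N7 and N8 are bonded to C4, N1 and N10 are bonded to C6, and the nitrogens stand in the pairs N7-N1 and N8-N10. The alkyne is propyne, and C11 and C5 are the two carbons of its triple bond.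

What sits at the reacting atoms? C4 bears a phenyl ring with a nitro group in the meta position, and C6 bears a hydrogen. C11 bears the methyl group, and C5 bears a hydrogen.

Which bonds are new on the right? C4-C11 forms between the carbon with the aryl group and the carbon with the methyl group. C6-C5 forms between the two carbons that bear hydrogen. No bond breaks outright as drawn.

What becomes of the bonds already present? C11-C5 drops to a double bond. C4-N7, C4-N8, N1-C6 and N10-C6 each drop to a single bond. N7-N1 and N8-N10 each rise to a double bond.

What is the molecule on the right? It is a single molecule in which C4 and C6 are linked by three bridges of two atoms each, one of carbon and two of nitrogen, and each bridge holds one double bond.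

Electronic energies in the gas phase are used throughout; each reaction energy is taken between the separate, relaxed molecules of the two sides; one set of geometries, optimised at B3LYP-D3(BJ)/def2-SVP, serves both levels.

From B3LYP-D3(BJ)/def2-SVP to B3LYP-D3(BJ)/def2-TZVP this step's reaction energy goes from -36.2 kcal/mol to -32.2 kcal/mol; the shift is +4.0 kcal/mol.

Among the 182 steps counted for this class, the median shift is +5.2 kcal/mol and eight of ten fall between +4.1 kcal/mol and +6.1 kcal/mol; among those counted, this step lies under that span.

As to a further step of the class, the estimate of the reaction energy at B3LYP-D3(BJ)/def2-TZVP is the value at B3LYP-D3(BJ)/def2-SVP plus 5.2 kcal/mol, give or take 1.1 kcal/mol (how far that span reaches from its median); such a margin covers the move from one level to the other and says nothing of the error left at the second.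

For this step the rule yields -36.2 kcal/mol plus 5.2 kcal/mol, that is -31.0 kcal/mol; at B3LYP-D3(BJ)/def2-TZVP the calculation gives -32.2 kcal/mol; the difference, 1.2 kcal/mol, is outside the margin; without the median shift the two values lie 4.0 kcal/mol apart.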